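How high is the barrier for this step, and how far does that number differ from one level of theory to another?

Start with the groups on the reacting atoms in the step as drawn, `Clc1cccc(-c2cc[c:1]([N+:2]#[C-:8])cc2)c1>>Clc1cccc(-c2cc[c:1]([C:8]#[N:2])cc2)c1`. On the left, C1 is a carbon of a six-membered ring, with a ring carbon bearing hydrogen on either side of it. At the ring position across from C1 stands a second benzene ring, which carries a chlorine atom at its meta position. Bonded to C1 is N2, with a formal plus charge, and N2 is triple-bonded to the end atom C8, with a formal minus charge. On the right, the same two atoms are attached to C1 the other way round: C8 is bonded to the ring, N2 is the end atom, the triple bond between them is still drawn, and neither carries a formal charge. Counting bonds, one forms and one breaks: C1-C8 forms and C1-N2 breaks. The rings and the chlorine stay as drawn.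

As drawn, from left to right, this step is a rearrangement of an isocyanide to a nitrile.

The saddle point and the minima on both sides were optimised at B3LYP-D3(BJ)/def2-SVP, and every other level is a single point on those geometries. That leaves three questions. How high does the saddle point stand over the reactant? What reaction energy separates the two sides? And how far do those numbers differ from level to level?

For the energies, the level is B3LYP-D3(BJ)/def2-SVP in the gas phase and the energies are given in electronic energy, unless something else is named; a barrier is counted from the reactant at its lowest located minimum. Between the reactant and the saddle point, the calculation comes to a 42.0 kcal/mol barrier in electronic energy above the reactant at its lowest located minimum at B3LYP-D3(BJ)/def2-SVP in the gas phase.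

The single points come next, taken one basis set after another. The first yields a 42.1 kcal/mol barrier in electronic energy above the reactant at its lowest located minimum at ωB97X-D/def2-SVP//B3LYP-D3(BJ)/def2-SVP in the gas phase. The second yields a 39.0 kcal/mol barrier in electronic energy above the reactant at its lowest located minimum at ωB97X-D/def2-TZVP//B3LYP-D3(BJ)/def2-SVP in the gas phase. With the third, the step shows a 37.8 kcal/mol barrier in electronic energy above the reactant at its lowest located minimum at PBE0-D3(BJ)/def2-TZVP//B3LYP-D3(BJ)/def2-SVP in the gas phase. The fourth comes to a 37.4 kcal/mol barrier in electronic energy above the reactant at its lowest located minimum at M06-2X/6-311+G(d,p)//B3LYP-D3(BJ)/def2-SVP in the gas phase.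

Now the reaction energies, beginning from the level of the geometries and then through the single points in the same order. The step as drawn carries a -19.3 kcal/mol reaction energy in electronic energy between the separate, relaxed molecules of the two sides at B3LYP-D3(BJ)/def2-SVP in the gas phase. The first single point returns a -18.9 kcal/mol reaction energy in electronic energy between the separate, relaxed molecules of the two sides at ωB97X-D/def2-SVP//B3LYP-D3(BJ)/def2-SVP in the gas phase. The second returns a -20.4 kcal/mol reaction energy in electronic energy between the separate, relaxed molecules of the two sides at ωB97X-D/def2-TZVP//B3LYP-D3(BJ)/def2-SVP in the gas phase. The third returns a -21.2 kcal/mol reaction energy in electronic energy between the separate, relaxed molecules of the two sides at PBE0-D3(BJ)/def2-TZVP//B3LYP-D3(BJ)/def2-SVP in the gas phase. The fourth returns a -19.8 kcal/mol reaction energy in electronic energy between the separate, relaxed molecules of the two sides at M06-2X/6-311+G(d,p)//B3LYP-D3(BJ)/def2-SVP in the gas phase.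

Last come the shifts of the barrier, again in the same order. Starting with the first single point, set against B3LYP-D3(BJ)/def2-SVP, ωB97X-D/def2-SVP//B3LYP-D3(BJ)/def2-SVP moves the barrier, counted from the reactant at its lowest located minimum, by 0.1 kcal/mol, which counts as about the same, both in electronic energy in the gas phase. For the second, set against B3LYP-D3(BJ)/def2-SVP, ωB97X-D/def2-TZVP//B3LYP-D3(BJ)/def2-SVP lowers the barrier, counted from the reactant at its lowest located minimum, by 3.1 kcal/mol, both in electronic energy in the gas phase. Taking the third, set against B3LYP-D3(BJ)/def2-SVP, PBE0-D3(BJ)/def2-TZVP//B3LYP-D3(BJ)/def2-SVP lowers the barrier, counted from the reactant at its lowest located minimum, by 4.2 kcal/mol, both in electronic energy in the gas phase. And for the fourth, set against B3LYP-D3(BJ)/def2-SVP, M06-2X/6-311+G(d,p)//B3LYP-D3(BJ)/def2-SVP lowers the barrier, counted from the reactant at its lowest located minimum, by 4.6 kcal/mol, both in electronic energy in the gas phase.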